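The isopropoxy member is `CO[C:6](=O)[C@@:1]1(C)[CH:7]=[CH:8][CH:5]=[C:2]1OC(C)C>>CO[C:6](=O)[C@@H:7]1[C:1](C)=[C:2](OC(C)C)[CH:5]=[CH:8]1`, and the ethoxy member is `CCO[C:2]1=[CH:5][CH:8]=[CH:7][C@@:1]1(C)[C:6](=O)OC>>CCO[C:2]1=[C:1](C)[C@H:7]([C:6](=O)OC)[CH:8]=[CH:5]1`. The two reactions drawn here belong to one class: read from left to right, each is a [1,5]-sigmatropic shift of an acyl group around a cyclopentadiene ring.

The single change between the two structures is the alkoxy group on C2: an isopropoxy group in the isopropoxy member, an ethoxy group in the ethoxy member. The rest of the two reactants is identical. Each holds a five-membered carbon ring with C1, C7, C8, C5 and C2 in ring order, and with double bonds drawn at C7-C8 and C5-C2. C1 is the one saturated ring atom; it carries a methyl group and a methyl ester group, attached through the carbonyl carbon C6. In both reactions the new bond C6-C7 forms and C6-C1 breaks, so the ester group passes from C1 to the neighbouring ring atom C7. Within the ring, C1-C2 and C8-C5 rise to double bonds, and C7-C8 and C5-C2 drop to single bonds. The varied group sits next to the reacting atoms: its oxygen is attached to C2, and C2 is bonded to C1, the ring atom that the ester group departs from. Each product is again a cyclopentadiene, with C7 as its saturated ring atom, carrying a hydrogen and the ester group. The methyl group stays on C1 and the alkoxy group on C2, so these two carbons now share one of the ring's double bonds, and C8-C5 is the other.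

Electronic energy and the gas phase hold for every barrier here; either member's barrier starts from the reactant at its lowest located minimum; the geometries come from B3LYP-D3(BJ)/def2-SVP for both levels; which barrier is the lower is said only for gaps over 1.0 kcal/mol.

The barriers at B3LYP/def2-SVP are 29.0 kcal/mol for the isopropoxy member and 30.4 kcal/mol for the ethoxy member; the gap is 1.4 kcal/mol, and the lower barrier is the isopropoxy member's.

The isopropoxy member's barrier stands at 29.6 kcal/mol and the ethoxy member's at 30.0 kcal/mol at B3LYP-D3(BJ)/def2-SVP; the gap, 0.4 kcal/mol, is too close to call.

From B3LYP/def2-SVP to B3LYP-D3(BJ)/def2-SVP the isopropoxy member's barrier moves by +0.6 kcal/mol and the ethoxy member's by -0.4 kcal/mol; with its sign, as the ethoxy member's barrier less the isopropoxy member's, the gap reads +1.4 kcal/mol and then +0.4 kcal/mol: a move of 1.0 kcal/mol.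

Taking the counted pairs of the class together, 155 pairs of 129 reactions, a barrier's move has a median size of 0.6 kcal/mol, a gap's move one of 0.3 kcal/mol, and eight of ten gaps move by no more than 0.6 kcal/mol; where the gap is called at B3LYP/def2-SVP, in 65 pairs, the order holds at B3LYP-D3(BJ)/def2-SVP in 56, turns in none and is too close to call in 9; this pair is one of those counted.

Where a further pair of the class comes in, what the gap is at B3LYP/def2-SVP serves as the estimate at B3LYP-D3(BJ)/def2-SVP, and 0.6 kcal/mol is what eight of ten keep within; the barriers themselves move at least twice as far: 0.6 kcal/mol in the median against 0.3 kcal/mol; these numbers leave aside how near either level comes to the truth.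

For this pair the gap's move is 1.0 kcal/mol: beyond the 0.6 kcal/mol of eight in ten; the pair's order, called at B3LYP/def2-SVP, comes too close to call at B3LYP-D3(BJ)/def2-SVP.

How often such an estimate holds was counted on some computed cases of the class; for further cases it may hold less often.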